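The bonds to be made and broken are read off the labelled atoms of the reaction as drawn: `Br[C:4]([CH:9]=[CH2:3])=[CH2:8].O=C/[CH:7]=[CH:1]/C(F)(F)F>>O=C[C@@H:7]1[CH2:3][CH:9]=[C:4](Br)[CH2:8][C@H:1]1C(F)(F)F`. The step drawn here, read from left to right, is a Diels-Alder reaction. Two bonds have to be made, C3-C7 and C8-C1, and the drawn structures show none that breaks outright; four further bonds change order. The diene, `Br[C:4]([CH:9]=[CH2:3])=[CH2:8]`, is a chain of four carbons, C3, C9, C4 and C8, with the double bonds C3-C9 and C4-C8 joined through the single bond C9-C4. Its two ends, C3 and C8, are methylene groups, C9 carries one hydrogen, and C4 carries a bromine atom. The other reactant, `O=C/[CH:7]=[CH:1]/C(F)(F)F`, holds one carbon-carbon double bond, C7-C1, drawn trans. C7 carries a formyl group and one hydrogen; C1 carries a trifluoromethyl group and one hydrogen. C3 is the methylene end that meets C7, and C8, the methylene end beside the bromine-bearing C4, meets C1. C3-C9, C4-C8 and C7-C1 each drop to a single bond, and C9-C4 rises to a double bond. In the calculation the reacting atoms form a ring of six atoms at the saddle point, in an exo arrangement with the diene s-cis. What is new in the product, `O=C[C@@H:7]1[CH2:3][CH:9]=[C:4](Br)[CH2:8][C@H:1]1C(F)(F)F`, is a six-membered carbon ring: C3 and C8 are now ring methylene groups, C7 and C1 are ring neighbours and stereocentres that bear the formyl and trifluoromethyl groups, and the bromine stands on the ring double bond at C4. Barriers from the separated molecules, in electronic energy, in the gas phase, on geometries optimised at B3LYP-D3(BJ)/def2-SVP. Between B3LYP-D3(BJ)/def2-SVP and B3LYP-D3(BJ)/def2-TZVP this step's barrier moves by +5.5 kcal/mol: from 6.7 kcal/mol to 12.2 kcal/mol. Eight of ten of the 3,831 steps of its class computed alike show a move between +3.3 kcal/mol and +5.1 kcal/mol, with a median of +4.1 kcal/mol: this step lies over the upper end of that span. In eight of ten or more of these steps the class's median, added to the barrier at B3LYP-D3(BJ)/def2-SVP, gave the barrier at B3LYP-D3(BJ)/def2-TZVP to within 1.0 kcal/mol: on a next step of the class computed alike allow for that much. On this step itself 6.7 kcal/mol with the median added gives 10.8 kcal/mol, 1.4 kcal/mol from the 12.2 kcal/mol at B3LYP-D3(BJ)/def2-TZVP: outside that allowance.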